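Bonds to sort out in `CC(=O)[CH:2]=[N+:3]=[N-:5].CS[C:7](C)=[CH2:9]>>CS[C@@:7]1(C)[C@H:2](C(C)=O)[N:3]=[N:5][CH2:9]1`: C2-C7 and N5-C9 are the two that form, and nothing breaks outright, but C2-N3 drops to a single bond and C7-C9 drops to a single bond. The step drawn here, read from left to right, is a 1,3-dipolar cycloaddition of a diazo compound to an alkene. The diazo partner is `CC(=O)[CH:2]=[N+:3]=[N-:5]`, a chain of C2, N3 and N5 with an acetyl group on C2. C2 holds that acetyl group through its carbonyl carbon, plus one hydrogen, and has a double bond to N3. N3 carries the formal positive charge; the terminal N5 carries the formal negative charge and has no substituent at all. The alkene partner is `CS[C:7](C)=[CH2:9]`, with C7-C9 as its double bond. C7 carries a methyl group and a methylthio group, attached through sulfur, and has no hydrogen. C9 is the methylene end, with two hydrogens. Note the pairing as drawn: C2, the diazo carbon with the acetyl group, joins C7, the alkene carbon with the sulfur, and the terminal N5 joins the methylene end C9. No bond inside the acetyl group or the methylthio group changes. The product `CS[C@@:7]1(C)[C@H:2](C(C)=O)[N:3]=[N:5][CH2:9]1` is a neutral five-membered ring, running C2, N3, N5, C9, C7, with a nitrogen-nitrogen double bond in it and no formal charges left. C2 now bears the acetyl group, its hydrogen, N3 and C7. C7 bears the methyl group, the methylthio group, C2 and C9. C9 is a ring methylene attached to N5. C2 and C7 are drawn as stereocentres. Geometries from B3LYP-D3(BJ)/def2-SVP; on them electronic energies in the gas phase, barriers from the separated molecules. 16.8 kcal/mol at B3LYP-D3(BJ)/def2-SVP, 21.1 kcal/mol at B3LYP-D3(BJ)/def2-TZVP: this step's barrier moves by +4.3 kcal/mol between the two. The 633 steps of its class computed alike show +2.9 kcal/mol in the median for that change, eight of ten between +2.1 kcal/mol and +4.3 kcal/mol: this step lies at the upper edge of that span. The barrier at B3LYP-D3(BJ)/def2-SVP with the class's median added came within 1.4 kcal/mol of the barrier at B3LYP-D3(BJ)/def2-TZVP in eight of ten or more of these steps: allow for as much on a next step of the class. For this step the sum is 19.7 kcal/mol and the barrier at B3LYP-D3(BJ)/def2-TZVP 21.1 kcal/mol: 1.4 kcal/mol apart, within the allowance.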